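One new bond has to be made in `C[C:4]#[N+:8][N-:6]/[CH:2]=[N:1]/C(F)(F)F>>C[c:4]1[n:8][n:6][cH:2][n:1]1C(F)(F)F`, C4-N1, and no drawn bond has to be broken. As drawn, from left to right, this step is a ring closure of an N-imidoyl nitrile imine to a 4H-1,2,4-triazole. The reactant is an open chain of five heavy atoms. At one end stands C4, which carries a methyl group and is joined by a triple bond to N8, the atom with the formal positive charge. N8 is singly bonded to N6, which has the formal negative charge. From N6 a single bond runs to C2, a carbon with one hydrogen, and C2 is joined by a double bond to N1 at the other end of the chain. N1 carries the trifluoromethyl group. As drawn, the C4-N8 triple bond becomes a double bond, C2-N1 drops to a single bond, and N6-C2 rises to a double bond. The product is a five-membered ring with no formal charges. The new C4-N1 bond gives C4 two ring nitrogens as neighbours beside its methyl group, and N1 now bears two ring carbons and the trifluoromethyl group. On geometries from B3LYP-D3(BJ)/def2-SVP throughout: electronic energies in the gas phase, with barriers from the reactant at its lowest located minimum. Between B3LYP-D3(BJ)/def2-SVP and B3LYP-D3(BJ)/def2-TZVP this step's barrier moves by -0.3 kcal/mol: from 6.9 kcal/mol to 6.6 kcal/mol. Its class, 33 steps computed alike, has a median of -0.2 kcal/mol for that change, with eight of ten from -0.5 kcal/mol to +0.1 kcal/mol: this step lies inside that span. In the median the class hardly moves, by -0.2 kcal/mol: what matters is the allowance; for a next step computed alike expect the barrier at B3LYP-D3(BJ)/def2-TZVP within 0.3 kcal/mol of its barrier at B3LYP-D3(BJ)/def2-SVP plus the class's median: the sum lay that near in eight of ten or more of the steps counted. If nothing is added, this step's barrier at B3LYP-D3(BJ)/def2-SVP is 0.3 kcal/mol off the one at B3LYP-D3(BJ)/def2-TZVP; adding the median gives 6.7 kcal/mol and leaves 0.1 kcal/mol: within the allowance. This step is one of the 33 steps counted.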